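When `[H]/N=C\N` and `NC=O` join into one molecule, which bonds change on each of the two channels, and how high is each barrier?

Both channels have these same two molecules on the reactant side and one molecule on the product side; they differ in which double bond of the pair is opened and which nitrogen changes partner.

Channel 1 is drawn as `[H]/[N:6]=[CH:1]\N.O=[CH:7][NH2:9]>>N[CH:1]([NH:6][CH:7]=O)[NH2:9]`. Its reacting bonds are the double bond C1-N6 of `[H]/[N:6]=[CH:1]\[NH2:3]` and the single bond N9-C7 of `[NH2:9][CH:7]=[O:2]`. C1-N9 and N6-C7 form, N9-C7 breaks, and C1-N6 drops to a single bond. In the product C1 carries three nitrogen atoms, N6 carries the carbonyl carbon C7, and the carbon-oxygen double bond stands as drawn in the reactant.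

Channel 2 is drawn as `N[CH:7]=[O:2].[H]/N=[CH:1]\[NH2:3]>>[H]/N=[CH:1]\[O:2][CH:7](N)[NH2:3]`, with labels of its own: C1 and C7 are again the same two carbons, and N3 is the amino nitrogen on C1. Its reacting bonds are the carbonyl bond C7-O2 and the single bond N3-C1. N3-C7 and O2-C1 form, N3-C1 breaks, and C7-O2 drops to a single bond. In the product O2 bridges C1 and C7, C7 carries two nitrogen atoms, and the carbon-nitrogen double bond on C1 stands as drawn in the reactant.

The bond orders are of Wiberg's kind, in the IAO basis, at B3LYP-D3(BJ)/def2-SVP on the data set's geometries. With that measure in hand, two questions stand open: at each saddle point, how far has each changing bond come, and what barrier does each channel have?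

Take channel 1. The reacting atoms C1, N9, C7 and N6 form a ring of four atoms at its saddle point, and the optimised structure has 1.93 Å for C1-N9 and 1.59 Å for N6-C7 and 1.65 Å for N9-C7 at the transition state of channel 1. For the two new bonds, C1-N9 has made 46% of its change in bond order, and N6-C7 has made 61% of its change in bond order. N9-C7 has made 44% of its change in bond order.

Now channel 2. The reacting atoms N3, C7, O2 and C1 also form a ring of four atoms at its saddle point, which has 1.55 Å for N3-C7 and 1.84 Å for O2-C1 and 1.70 Å for N3-C1 at the transition state of channel 2. For the two new bonds, N3-C7 has made 80% of its change in bond order, and O2-C1 has made 41% of its change in bond order. N3-C1 has made 46% of its change in bond order.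

The energies come next. The level is B3LYP-D3/TZVP in the gas phase and the energies are given in electronic energy, unless something else is named; a barrier is counted from the separate reactants, each as the data set optimised it on its own. The energies are the RGD1 data set's own, at B3LYP-D3/TZVP; the set assigned each saddle point to its reaction with a trained classifier and reports no path followed from any of them at a DFT level; bond orders and charges are ours, at B3LYP-D3(BJ)/def2-SVP on the data set's geometries. How high are the two barriers? In the calculation, going from channel 1 to channel 2 raises the barrier in electronic energy at B3LYP-D3/TZVP in the gas phase (above the separate reactants, each as the data set optimised it on its own) by 12.2 kcal/mol, from 44.0 kcal/mol to 56.2 kcal/mol. Channel 1 has the lower barrier of the two channels told here.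

What sets the two transition states apart, bond by bond? On the two bonds at N9: at the transition state of channel 1, C1-N9 and N9-C7 are about equally far along. On the two bonds at C7: at the transition state of channel 1, N6-C7 is further along than N9-C7. The distances in that ring compare as well: N9-C7 at the transition state of channel 1, 1.65 Å, is longer than N6-C7, 1.59 Å, and C1-N9 at the transition state of channel 1, 1.93 Å, is longer than N6-C7, 1.59 Å. Turning to the other ring, on the two bonds at N3: at the transition state of channel 2, N3-C7 is further along than N3-C1. On the two bonds at C1: N3-C1 and O2-C1 are about equally far along at the transition state of channel 2. On the two new bonds of that ring: at the transition state of channel 2, N3-C7 is further along than O2-C1. The transition state is central in both channels. On the products of the two channels: the reaction energy in electronic energy at B3LYP-D3/TZVP in the gas phase (between the molecules of the two sides, each as the data set optimised it on its own) on channel 2, 9.9 kcal/mol, is higher than that on channel 1, -8.2 kcal/mol.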